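Start with what the forecaster could see, and what was hidden. It had the two drawn structures, `C=C(C(C)=O)/C(C)=C\N` and `C=C=C(C)[C@@H](N)C(C)=O`, the list of bonds that change, and the method. It had no energy, no length and no bond order from the calculation.

What do the drawings say? Look at the labelled reaction, `C=[C:9]([C:5](C)=O)/[C:7](C)=[CH:1]\N>>C=[C:9]=[C:7](C)[C@@H:1](N)[C:5](C)=O`. C5 is the carbonyl carbon of the acetyl group. In the starting material it hangs on C9, and in the product it hangs on C1, the carbon that bears the amino group. C5-C1 forms and C5-C9 breaks. C7 sits between C9 and C1 and carries a methyl group. C9-C7 rises to a double bond, and C7-C1 drops to a single bond. The reacting atoms C5, C9, C7 and C1 make a ring of four atoms at the transition state.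

Now the reasoning. The forecaster pictured the amino group pushing electron density toward C1, and so mistook C1 for the nucleophilic carbon, which in this enamine is C7. It thought that the carbonyl group should make C5 electrophilic. The forecaster reasoned that this push and pull should bring the barrier below that of a plain hydrocarbon acyl shift. It also expected the small cyclic transition state and a weakly stabilised allene product to keep the barrier from being small. For the geometry, the forecaster pictured C5 sitting roughly evenly between C1 and C9. It guessed that the forming bond would be slightly longer than the breaking one, since it thought, following its mistake about the enamine, that C1 is a strong donor and that bond formation would lead a little, though such a lead would not in itself make the forming bond longer. The forecaster assumed that making and breaking would be advanced to like degrees and that the reaction would be close to thermoneutral, so it expected a central transition state.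

Where does C5 sit at the saddle point? The optimised structure has a C5-C1 distance of 2.16 Å at the transition state. On this length, the forecast of 2.15 Å for C5-C1 came out 0.01 Å too short, which counts as a hit. Then the bond that is being given up, for which the same structure shows a C5-C9 distance of 2.14 Å. The forecast of 2.05 Å for C5-C9 came out 0.09 Å too short, which counts as a hit.

How far have the two bonds come? You need a convention here: the charges are IAO charges and the bond orders are of Wiberg's kind, in the IAO basis, at B3LYP-D3(BJ)/def2-SVP. By that measure, C5-C1 has covered 32% of the way to its product bond order at the transition state, while C5-C9 has covered 70% of the way to its product bond order. On this measure the guess that bond formation would lead does not hold: breaking is ahead, and the two are less evenly advanced than the forecaster assumed. In the calculation, the two forming and breaking bonds have made 51% of their change in bond order on average. As for the place of the saddle point on the path, the blind forecast that the transition state would be central holds: the saddle point is central.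

How high is the climb? A word on conventions before the number: the level is ωB97M-V/def2-TZVP//B3LYP-D3(BJ)/def2-SVP in the gas phase and the energies are given in electronic energy, unless something else is named; a barrier is counted from the minimum at the reactant end of the path. The end points of the path are separated by a reaction energy of 16.3 kcal/mol in electronic energy between the minima at the two ends of the path at ωB97M-V/def2-TZVP//B3LYP-D3(BJ)/def2-SVP in the gas phase. At this level, the reaction is more uphill than the nearly thermoneutral one that the forecaster assumed. For the migration of C5 the calculation finds a barrier in electronic energy above the minimum at the reactant end of the path at ωB97M-V/def2-TZVP//B3LYP-D3(BJ)/def2-SVP in the gas phase that comes to 78.3 kcal/mol. Set beside that number, the blind forecast of 31.0 kcal/mol for the barrier in electronic energy above the minimum at the reactant end of the path at ωB97M-V/def2-TZVP//B3LYP-D3(BJ)/def2-SVP in the gas phase came out 47.3 kcal/mol too low.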